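`CS[C:3]1=[CH:8][C@H:2]2[CH:7]=[CH:5][C@:11]1(C)[C:9](=O)[O:6]2>>CS[c:3]1[c:11](C)[cH:5][cH:7][cH:2][cH:8]1.O=[C:9]=[O:6]`

`C[C@:11]12[CH:5]=[CH:7][C@H:2]([O:6][C:9]1=O)[CH:8]=[C:3]2CO>>C[c:11]1[cH:5][cH:7][cH:2][cH:8][c:3]1CO.O=[C:9]=[O:6]`

Taken from left to right as drawn, the one reaction is a retro-Diels-Alder loss of carbon dioxide from the bicyclic adduct of a 2-pyrone and an alkyne and so is the other.

The methylthio member and the hydroxymethyl member share their core on the left-hand side: a bicyclic lactone whose bridgeheads are C11, which carries a methyl group, and C2. The lactone bridge runs from C11 through the carbonyl carbon C9 to O6 and on to C2. The carbon ring holds the double bonds C3-C8 and C5-C7. On the right-hand side of each reaction stand two molecules: a benzene ring made of C3, C8, C2, C7, C5 and C11, and carbon dioxide made of C9, O6 and the carbonyl oxygen. C11-C9 and C2-O6 break. O6-C9 rises to a double bond. In the new ring, C11-C5, C11-C3, C7-C2 and C2-C8 gain double-bond character, and C3-C8 and C5-C7 are ring bonds of the benzene. The one change between the members is the group on C3: joined through sulfur in the methylthio member, through its methylene carbon in the hydroxymethyl member. C3 is an end of neither bond that breaks. It stands next to C11, an end of C11-C9, and two bonds from C2, by way of C8. On the right-hand side the group sits on C3 of the benzene ring, beside the methyl group on C11.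

A reaction energy is, for both members, the difference between the separate, relaxed molecules of the two sides, left-hand side subtracted from right-hand side; reactants and products keep their gas-phase structures, and the solvent model is applied to these in a single-point calculation; lower means further towards the negative; at 1.0 kcal/mol or less apart, two reaction energies are too close to call; what is compared throughout is the electronic reaction energy at B3LYP-D3(BJ)/def2-SVP.

In the gas phase the methylthio member shows a reaction energy of -45.5 kcal/mol, the hydroxymethyl member one of -46.6 kcal/mol: a difference of 1.1 kcal/mol, and the hydroxymethyl member lies lower.

Taken in a conductor-like polarizable continuum model of acetonitrile, the reaction energy is -42.7 kcal/mol in the methylthio member's case and -43.3 kcal/mol in the hydroxymethyl member's, 0.6 kcal/mol from each other: no lower member is named.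

The hydroxymethyl member's reaction energy less the methylthio member's equals the energy of an exchange on paper, in which the hydroxymethyl member's reaction runs forwards and the methylthio member's backwards.

Between the gas phase and the conductor-like model of acetonitrile the shifts in reaction energy are +2.8 kcal/mol for the methylthio member, +3.3 kcal/mol for the hydroxymethyl member: the difference goes from -1.1 kcal/mol to -0.6 kcal/mol, a change of 0.5 kcal/mol.

The count for this class covers 326 pairs built from 245 reactions: a pair's difference changes by a median of 0.3 kcal/mol, against 3.1 kcal/mol for a reaction energy alone, both as sizes; in eight pairs out of ten the change is 0.5 kcal/mol or less; for the 247 pairs that can be ranked in the gas phase, the ranking in the conductor-like model of acetonitrile is the same in 234, reversed in none and too close to call in 13; this pair was itself counted.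

For one more pair from the class, the difference in the gas phase is kept as the estimate in the conductor-like model of acetonitrile, with 0.5 kcal/mol either way covering eight cases out of ten; the ranking is kept in 234 of 247 ranked pairs; for a single reaction energy the median shift is 3.1 kcal/mol, two times the difference's 0.3 kcal/mol or more; agreement between the two settings is counted; the accuracy of the continuum model is a separate matter.

Carried over unchanged, this pair's difference would be off by 0.5 kcal/mol, within the 0.5 kcal/mol allowed; the ranking that can be given in the gas phase, with the hydroxymethyl member lower, is too close to call in the conductor-like model of acetonitrile.

How often such an estimate holds was counted on some computed cases of the class; for further cases it may hold less often.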